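What happens in the reaction `CCO[C:6]1=[CH:3][CH:8]=[CH:4][C@@H:1]1[Si:9](C)(C)C>>CCO[C:6]1=[CH:1][C@@H:4]([Si:9](C)(C)C)[CH:8]=[CH:3]1`, and how high is the barrier of this step?

Si9-C4 forms and Si9-C1 breaks: the trimethylsilyl group leaves C1 and ends up on C4. The reactant is a substituted cyclopentadiene, with a five-membered ring that runs C1, C6, C3, C8, C4 and back to C1. C1 and C4 are therefore neighbours, so the silicon passes to the adjacent ring carbon.

In the reactant, C1 is the one saturated ring carbon. Its four partners are the silicon, one hydrogen and the ring atoms C4 and C6. The other four ring carbons make up the diene, with one double bond between C6 and C3 and another between C8 and C4. C6 bears the ethoxy group, while C3, C8 and C4 bear one hydrogen each.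

The silicon cannot change place alone, so the double bonds must change place in the same step. C4 becomes the saturated carbon, with the silicon, its hydrogen, C1 and C8 as its four partners. C4-C8 therefore drops to a single bond. C8-C3 rises to a double bond, C3-C6 drops to a single bond, and C1-C6 rises to a double bond.

The product is again a cyclopentadiene, and the same five carbons are joined in the same sequence. In the reactant, the carbon bearing silicon is a direct neighbour of C6, whereas in the product C1 stands between C4 and C6. The ethoxy group and the three methyl groups on silicon take no part in the bond changes. What remains to be answered is the height of the barrier for this single step.

Energies are electronic, at B3LYP-D3(BJ)/def2-SVP; the barrier is counted from the minimum at the reactant end of the path; each number in a solvent rests on single points at the gas-phase geometries and is set against the gas phase; 0.5 kcal/mol or less counts as about the same. In the calculation, the passage of Si9 from C1 to C4 has a barrier of 18.6 kcal/mol in the gas phase. In acetonitrile the conductor-like model lowers the barrier by 0.4 kcal/mol and SMD lowers it by 0.3 kcal/mol: both count as about the same as in the gas phase. In toluene the conductor-like model lowers the barrier by 0.2 kcal/mol and SMD lowers it by 0.2 kcal/mol: both count as about the same as in the gas phase. In the conductor-like model the barrier comes out about the same in acetonitrile and in toluene: 0.2 kcal/mol apart. By charge is meant the IAO charge. The labelled atoms are the five ring carbons C1, C3, C4, C6 and C8 and the silicon Si9; at them Si9-C4 forms, Si9-C1 breaks, C1-C6 and C8-C3 rise to double bonds, and C4-C8 and C3-C6 drop to single bonds. At the transition state the labelled atoms bear about as much charge, signs aside, as at the reactant end of the path. In every 100 steps computed alike whose labelled atoms bear about as much charge, signs aside, at the transition state, acetonitrile in the conductor-like model lowers the barrier in 46, raises it in 18 and leaves it about the same in 36: this step belongs to the 36 with about the same barrier; in SMD acetonitrile leaves this step's barrier about the same.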